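`[Cu:3]<-1([B:1]2OC(C)(C)C(O2)(C)C)(<-[CH:4]#[C:2]1Cn1nc(cn1)C1=C[C@@H](CNC1)C)<-[C:5]1N(C=CN1c1c(C)cccc1C)c1c(C)cccc1C`

A: Which groups sit on Cu3?

B: A pinacol boryl group, held through B1, and an alkyne, held side-on through C2 and C4, with a triazole on the methylene at C2. The step reads: `[Cu:3]<-1([B:1]2OC(C)(C)C(O2)(C)C)(<-[CH:4]#[C:2]1Cn1nc(cn1)C1=C[C@@H](CNC1)C)<-[C:5]1N(C=CN1c1c(C)cccc1C)c1c(C)cccc1C>>[Cu:3](<-[C:5]1N(c2c(C)cccc2C)C=CN1c1c(cccc1C)C)/[C:2](Cn1nc(cn1)C1CNC[C@@H](C)C=1)=[CH:4]\[B:1]1OC(C(O1)(C)C)(C)C`. The ligands of Cu3 at the start include a dixylyl imidazolylidene carbene.

A: What happens in it?

B: What happens here is the shift of a boryl group from copper to the end carbon of a bound alkyne.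

A: Which bonds take part?

B: By the drawing, C4-B1 forms, and Cu3-B1 and Cu3-C4 break. The end form holds Cu3 on C2 of an alkenyl group and on C5 of the carbene. The origin of the energies and structures is OrbMol v2, which is a neural network potential; OrbMol v2 approximates ωB97M-V/def2-TZVPD, and a small network trained at that level on like steps corrected both geometries and energies. The complex was treated as a singlet at all three points.

A: The forecaster was given the drawing, the kind of step, the method and a note on the starting form, but no number. The forecaster judged that the carbene was a strong donor whose aryl wings, held upright by their ortho methyl groups, shielded the metal and left a slot for the alkyne. It reasoned that the boryl group, a strong donor with an empty orbital on B1, would migrate readily to C4, the less hindered end, which carried only hydrogen. It expected copper to stay on C2, next to the methylene bearing the electron-withdrawing triazole. It judged that the start, already a side-on complex stabilised by donation from the metal into the alkyne, would impose a moderate barrier. It reasoned that the strong driving force would bring the saddle point early, with Cu3-B1 stretched only moderately. It expected a strongly downhill step, as strong sigma bonds to boron and to the vinyl carbon replaced weaker contacts and the metal relaxed to a linear form.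

B: What did the calculation find?

A: The scale is gas-phase electronic energy, from the first minimum. The step climbs over a 1.2 kcal/mol barrier. One initial conformer underlies the barrier. The guess for the barrier, 11.0 kcal/mol, proved 9.8 kcal/mol too high. The step ends 48.8 kcal/mol below its start, and the end form faces a return barrier of 50.0 kcal/mol. On the end minus the start the forecaster offered -30.0 kcal/mol, which is 18.8 kcal/mol too high. In one direction, forward or back, the barrier is near the error of the method.

B: And the lengths?

A: At the outset Cu3-B1 is 2.02 Å, at the top 2.00 Å. On Cu3-B1 in the transition structure the forecaster gave 2.17 Å, which is 0.17 Å too long. At the top Cu3-C4 comes to 1.89 Å; it is 1.91 Å at the outset and 2.93 Å at the finish. At the top C2-C4 is 1.30 Å; it is 1.26 Å at the outset and 1.35 Å at the finish. Cu3-C2 measures 1.96 Å at the top, against 1.97 Å at the outset and 1.92 Å at the finish. Cu3-C5 moves from 1.93 Å at the outset to 1.90 Å at the top and to 1.92 Å at the finish. C4-B1 is 1.53 Å at the finish. The saddle-point length of C4-B1 is left out, as the method fixes it less well.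

B: What stays open?

A: The drawing fixed the direction of addition, the calculation did not choose it, and the direction that puts Cu3 on C4 is not told here. No other reactive group of the molecule was tested. The other steps of the cycle were left out.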